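The bonds to account for are those that differ between the two sides of `CO[C@H]1C[C@@H:3]2[N:6]=[N:9][C@@:8]1(C)[N:4]=[N:7]2>>CO[C@H]1C[CH:3]=[N:6][N:9]=[C:8]1C.[N:7]#[N:4]`. C8-N4 and N7-C3 break. C8-N9 and C3-N6 each rise to a double bond, N6-N9 drops to a single bond, and N4-N7 rises to a triple bond and leaves as dinitrogen. No bond appears between atoms that were unconnected on the left; every other change is one of order. The step drawn here, read from left to right, is a retro-Diels-Alder loss of dinitrogen from the bicyclic adduct of an azine and an alkene.

In the reactant, C3 and C8 are bridgeheads joined by three bridges: the N6-N9 unit, the N4-N7 unit, and a two-carbon unit that carries the methoxy group on the carbon next to C8. C8 also carries a methyl group, and C3 a hydrogen. Once N4 and N7 have gone, a six-membered ring remains, made of C3, N6, N9, C8 and the two carbons of the third bridge.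

How high is the saddle point between these two ends? From which point is that height taken? How far does the number move when the structures stay as they are and only the method for the energy changes, and how far when a solvent continuum is added? And where does the step end in energy?

Throughout, barriers are counted from the reactant at its lowest located minimum; unless something else is named they are given in electronic energy, in the gas phase, at ωB97M-V/def2-TZVP//B3LYP-D3(BJ)/def2-SVP. For the loss of dinitrogen from this bicycle, the calculation gives an 11.8 kcal/mol barrier in electronic energy above the reactant at its lowest located minimum at ωB97M-V/def2-TZVP//B3LYP-D3(BJ)/def2-SVP in the gas phase. The minimum that the path itself reaches on its reactant side is a starting point of its own. The path then carries an 11.8 kcal/mol barrier in electronic energy above the minimum at the reactant end of the path at ωB97M-V/def2-TZVP//B3LYP-D3(BJ)/def2-SVP in the gas phase.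

Next, the structures are held fixed and the method for the energy varies. Keeping the structures of the saddle point and of the minima on both sides as B3LYP-D3(BJ)/def2-SVP gave them, the barrier in electronic energy above the reactant at its lowest located minimum in the gas phase is 8.8 kcal/mol at B3LYP-D3(BJ)/def2-SVP, 11.3 kcal/mol at M06-2X/6-31G(d), 10.5 kcal/mol at M06-2X/def2-TZVP and 11.8 kcal/mol at ωB97M-V/def2-TZVP. Two of these methods can also be set against the method that produced the geometries. Set against B3LYP-D3(BJ)/def2-SVP, M06-2X/6-31G(d)//B3LYP-D3(BJ)/def2-SVP raises the barrier, counted from the reactant at its lowest located minimum, by 2.5 kcal/mol, both in electronic energy in the gas phase. Set against B3LYP-D3(BJ)/def2-SVP, M06-2X/def2-TZVP//B3LYP-D3(BJ)/def2-SVP raises the barrier, counted from the reactant at its lowest located minimum, by 1.7 kcal/mol, both in electronic energy in the gas phase.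

Solvent is the last variation, in two continuum models for each of two solvents. Going from the gas phase to a conductor-like polarizable continuum model of acetonitrile at B3LYP-D3(BJ)/def2-SVP, in electronic energy, moves the barrier, counted from the reactant at its lowest located minimum, by 0.1 kcal/mol, which counts as about the same, and going from the gas phase to the SMD (solvation model based on density) continuum model of acetonitrile at B3LYP-D3(BJ)/def2-SVP, in electronic energy, moves the barrier, counted from the reactant at its lowest located minimum, by 0.4 kcal/mol, which counts as about the same. Going from the gas phase to a conductor-like polarizable continuum model of toluene at B3LYP-D3(BJ)/def2-SVP, in electronic energy, moves the barrier, counted from the reactant at its lowest located minimum, by 0.1 kcal/mol, which counts as about the same, and going from the gas phase to the SMD (solvation model based on density) continuum model of toluene at B3LYP-D3(BJ)/def2-SVP, in electronic energy, moves the barrier, counted from the reactant at its lowest located minimum, by 0.2 kcal/mol, which counts as about the same.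

The step ends at the six-membered ring and dinitrogen. The calculation arrives at a reaction energy in electronic energy between the minima at the two ends of the path at B3LYP-D3(BJ)/def2-SVP in the gas phase that comes to -35.4 kcal/mol. The second figure for the same two ends is a reaction energy in electronic energy between the minima at the two ends of the path at ωB97M-V/def2-TZVP//B3LYP-D3(BJ)/def2-SVP in the gas phase that comes to -37.3 kcal/mol.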